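`CC(=O)O[CH2:3][CH2:9][Se@:2](C)=[O:8]`

Groups at the reacting atoms, read off the drawing: an acetoxy group sits on C3, and C9 carries the selenium Se2, which has a methyl group and a double bond to O8. The step as drawn: `CC(=O)O[CH2:3][CH2:9][Se@:2](C)=[O:8]>>CC(=O)O[CH:3]=[CH2:9].C[Se:2][OH:8]`. The step drawn here, read from left to right, is a selenoxide syn elimination. Left side, one molecule: `CC(=O)O[CH2:3][CH2:9][Se@:2](C)=[O:8]`, a methyl selenoxide with Se2 drawn as a stereocentre. Right side, two molecules. The first, `[CH2:9]=[CH:3]OC(C)=O`, is vinyl acetate, with C3 and C9 as its two alkene carbons. The second, `C[Se:2][OH:8]`, is methylselenenic acid, where O8 carries the former H3. New on the product side: the H3-O8 bond. Gone: the H3-C3 bond and the C9-Se2 bond. C3-C9 rises to a double bond, and Se2-O8 drops to a single bond. At the transition state the reacting atoms H3, C3, C9, Se2 and O8 form a ring of five atoms. The two reaction energies told here are taken between the separate, relaxed molecules of the two sides, as the product side's energy less the reactant side's; everything here is at B3LYP-D3(BJ)/def2-SVP in the gas phase, the geometries and harmonic frequencies too; the class is one in which one molecule becomes two. For this step the calculation gives a reaction energy of 3.1 kcal/mol in electronic energy and of 0.4 kcal/mol with zero-point energy: its correction is -2.7 kcal/mol. Splitting one molecule into two turns some vibrations into free motion; each vibration holds zero-point energy even at absolute zero, and the product side carries less of that energy. Across all classes, over 8,144 computed steps in which one molecule becomes two (none larger than 24 non-hydrogen atoms), the corrections centre on a median of -3.8 kcal/mol, with four in five between -5.0 kcal/mol and -2.4 kcal/mol; where no class is known, take 3.8 kcal/mol off the electronic reaction energy and keep a margin of 1.4 kcal/mol. -2.3 kcal/mol is the median correction of 106 counted steps of this one class; four in five of them lie from -2.7 kcal/mol to -1.9 kcal/mol; this step lies at the lower end of that range. The class's rule gives a further step's reaction energy with zero-point energy as its electronic reaction energy less 2.3 kcal/mol, give or take 0.4 kcal/mol, that range's farthest reach from its median; such a margin covers the correction alone and says nothing of how accurate either reaction energy is. The coarser rule, worked on this step, gives -0.7 kcal/mol where the calculation has 0.4 kcal/mol: 1.1 kcal/mol apart, inside the coarser rule's margin of 1.4 kcal/mol. With the class known, 3.1 kcal/mol less 2.3 kcal/mol comes to 0.8 kcal/mol, which leaves 0.4 kcal/mol to the computed 0.4 kcal/mol, inside the class's margin of 0.4 kcal/mol; here the class's rule comes nearer.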